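Question: where on its path from reactants to product does the saddle point of this step lie, and where does that place the step among the steps of its class?

At the reactant end of the path, before any bond has started to change, the atoms stand as on the left of this equation: `C[C:3](=[O:2])[C:1](C1CCCC1)=[C:5]=[O:9].[CH:8]#[CH:7]>>C[c:3]1[o:2][cH:8][cH:7][c:5](=[O:9])[c:1]1C1CCCC1`. The step drawn here, read from left to right, is a [4+2] cycloaddition of an alpha-oxoketene with an alkyne to a 4H-pyran-4-one.

The left-hand molecule is the alpha-oxoketene. C1 is joined to C3, the carbonyl carbon of an acetyl group whose oxygen is O2. C1 is also joined by a double bond to C5, the central carbon of the ketene unit, and C5 holds O9 by a second double bond. The right-hand molecule is acetylene itself: C8 and C7 are joined by a triple bond, and each bears one hydrogen and no other group.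

Two groups stand on the reacting atoms of the alpha-oxoketene. C1 bears a cyclopentyl group, attached through one of its ring carbons, and this group sits next to C5. C3 bears a methyl group, and this group sits next to O2. O2 carries nothing beyond C3, and C5 carries nothing beyond C1 and O9.

Two new bonds lead to the product. O2-C8 forms, joining the acetyl oxygen to one acetylene carbon, and C5-C7 forms, joining the ketene carbon to the other. No bond breaks. The drawn bond orders change in the same step: C3-C1 rises to a double bond, O2-C3 drops to a single bond, C1-C5 drops to a single bond, and C8-C7 drops to a double bond. C5-O9 is drawn as a double bond on both sides of the equation.

The product is a six-membered ring. Read round the ring, its atoms are O2, C8, C7, C5, C1 and C3. The methyl group stands on C3, beside the ring oxygen. The cyclopentyl group stands on C1, between C3 and C5. O9 stands on C5 outside the ring, and C8 and C7 each keep their one hydrogen.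

How far have the two forming bonds come at the saddle point, and how does that compare within the class and beyond it?

Counted from the complex of the two partners, the energies are electronic, at B3LYP-D3(BJ)/def2-SVP in the gas phase; how far a bond has come is measured by the share made of its change in Wiberg bond order from end to end of the path. This step's barrier is 21.6 kcal/mol and its reaction energy -62.4 kcal/mol. The saddle point in numbers: O2-C8 2.17 Å (bond order 0.20) and C5-C7 2.08 Å (bond order 0.33). The 244 steps of its class, computed alike, have a median of 24% for how far the two forming bonds have come at the saddle point, and eight of ten lie between 15% and 27%; here it is 24% on the mean: this step lies inside that span. Halved at the median of their reaction energies, -58.4 kcal/mol, these steps show a median of 23% at the saddle points of the more downhill half and of 25% in the other half: in this class the bonds have come less far at the saddle points of the more downhill steps; this step is of the more downhill half. Its class beside two others computed alike, in the order of their median reaction energies; each gives that median and the median of how far the bonds have come at the saddle points: this step's class, 244 steps: -58.4 kcal/mol, 24%; a 1,3-dipolar cycloaddition of a nitrone to an imine, 62 steps: -12.4 kcal/mol, 44%; a [1,7]-sigmatropic hydrogen shift, 344 steps: -0.8 kcal/mol, 50%. Of every 100 steps of this step's class 0 have the bond in O2-C8's place further along at the saddle point, 67 the one in C5-C7's place, and in 33 the two are level or no call can be made; for this step no call can be made. In this step's class the bonds have come within 9 points of the class's median in eight of ten or more of the steps: so much to allow for on a next step of the class; less far the more downhill that next step is.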